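`C[CH2:5][B:4]1OCCO1.C1COC([C:6](=[O:7])[OH:2])O1`

Start with what is on the page. B4 sits in a five-membered ring with two oxygens and carries one more group, an ethyl chain joined through its methylene carbon C5. The partner is a carboxylic acid: C6 holds the carbonyl oxygen O7, the hydroxyl oxygen O2 with its H2, and a ring carbon of a second five-membered ring with two oxygens. The reacting atoms are B4 and C5 on one side and the acid group on the other.

As drawn, the reaction is `C[CH2:5][B:4]1OCCO1.C1COC([C:6](=[O:7])[OH:2])O1>>C[CH3:5].C1COC([C:6]([O:7][B:4]2OCCO2)=[O:2])O1`.

As drawn, from left to right, this step is a protonolysis of a carbon-boron bond by a carboxylic acid through a six-membered ring.

Two bonds form, B4-O7 and C5-H2, and two break, B4-C5 and H2-O2.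

From these structures one would expect O7 to lean onto B4 at the start. The forecaster reasoned that boron would then be four-coordinate and would push electron density into B4-C5. That push should make C5 basic enough to take H2 from O2. The forecaster thought the proton transfer to this saturated carbon would be the expensive event. The forecaster reasoned that B4-O7 would change before B4-C5. The costly events should come behind the coordination, so the transition state should be late, with boron four-coordinate as it hands over its ethyl group. The path should run in two stages, coordination and then the proton shuttle with bond rupture. The forecaster guessed a value for the barrier from the protonation of a primary alkyl carbon through a cyclic arrangement.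

Now to the calculation. Unless the sentence names something else, read every energy as electronic energy at B3LYP-D3(BJ)/def2-SVP in the gas phase and every barrier as measured from the complex of the two partners. Charges are IAO charges and bond orders are Wiberg bond orders in the IAO basis.

Look at O7 against B4, and at H2 on O2. 3% into the stretch of the path in which the bonds change, the electronic energy at B3LYP-D3(BJ)/def2-SVP in the gas phase stands at 15.8 kcal/mol above the complex of the two partners; B4-O7 is 2.02 Å long (bond order 0.26), C5-H2 is 2.26 Å long (0.02), B4-C5 is 1.59 Å long (0.95), H2-O2 is 0.98 Å long (0.79).

Where does the transition state lie? The transition state is reached at 59% of the stretch of the path in which the bonds change.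

How high does the path go at that point? The calculation gives a barrier of 35.7 kcal/mol at ωB97M-V/def2-TZVP//B3LYP-D3(BJ)/def2-SVP in the gas phase, in electronic energy, above the complex of the two partners. Beside it stands a barrier of 36.8 kcal/mol at B3LYP-D3(BJ)/def2-SVP in the gas phase, in electronic energy, above the complex of the two partners. The blind forecast of 32.0 kcal/mol for the barrier in electronic energy above the complex of the two partners at B3LYP-D3(BJ)/def2-SVP in the gas phase proved 4.8 kcal/mol too low.

Next, the position of that point. The blind forecast that the transition state would be late does not hold: at the transition state the four forming and breaking bonds stand, on average, at 49% of their change in bond order; under 40% counts as early and over 60% as late, so it is central; the per cent of the stretch measures something else, the place on the way. Around boron, B4-O7 is further along than B4-C5 at the transition state. On the carbon side, at the transition state, B4-C5 and C5-H2 are about equally far along.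

Do the bonds change together or one after the other? The blind forecast that the path would run in two stages does not hold: along the path the bonds change in one stage.

Now the two bonds at B4. The forecast that B4-O7 would change before B4-C5 along the path has the numbers leaning its way: they put B4-O7 ahead, though not by enough on every measure for a firm call.

Turn to H2, between O2 and C5. 76% into the stretch of the path in which the bonds change, the electronic energy at B3LYP-D3(BJ)/def2-SVP in the gas phase stands at 23.0 kcal/mol above the complex of the two partners; B4-O7 is 1.45 Å long (bond order 0.87), C5-H2 is 1.11 Å long (0.72), B4-C5 is 2.09 Å long (0.22), H2-O2 is 1.75 Å long (0.06). From the point at 76% of that stretch the energy has 34.2 kcal/mol yet to fall to the minimum at the product end of the path. The step carries a -11.2 kcal/mol reaction energy at B3LYP-D3(BJ)/def2-SVP in the gas phase, in electronic energy, between the minima at the two ends of the path.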